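`C[C:8](C)=[C:5]=O.O=[C:7]=[CH:2]C(F)(F)F>>C[C:8]1(C)[C:5](=O)[CH:2](C(F)(F)F)[C:7]1=O`

`C[C:8](C)=[C:5]=O.CC(C)[CH:2]=[C:7]=O>>CC(C)[CH:2]1[C:5](=O)[C:8](C)(C)[C:7]1=O`

One class holds both reactions shown: taken from left to right as drawn, either one is a [2+2] cycloaddition of two ketenes to a cyclobutane-1,3-dione.

In both the trifluoromethyl member and the isopropyl member, the left-hand side holds the same ketene: two methyl groups on C8, C8 double-bonded to C5, and C5 carrying its oxygen. The second left-hand molecule is a ketene too, with C7 as its carbonyl carbon, double-bonded to C2, and C2 carrying one hydrogen and the group that varies. The right-hand side of each member is a single molecule, a four-membered ring of C8, C5, C2 and C7, with C5 and C7 as its two carbonyl carbons. Two bonds are new there, the same two in both members: C8-C7 forms and C5-C2 forms. C8-C5 drops to a single bond, and C2-C7 drops to a single bond. The one change from member to member is the group on C2: a trifluoromethyl group in the trifluoromethyl member, an isopropyl group in the isopropyl member. On either side of either reaction that group sits directly on C2, an atom whose bonds change. On the right-hand side, C2 is the ring carbon between C5 and C7.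

Which member has the lower, that is the more negative, reaction energy is said only for differences above 1.0 kcal/mol; gas phase and electronic energy are common to the four reaction energies; reactants and products keep the structures optimised at B3LYP-D3(BJ)/def2-SVP, at whichever level their energy is computed; right-hand side less left-hand side, taken between the separate, relaxed molecules of the two sides: that is either member's reaction energy.

The trifluoromethyl member's reaction energy at B3LYP-D3(BJ)/def2-SVP amounts to -29.9 kcal/mol, the isopropyl member's to -33.0 kcal/mol; the isopropyl member's reaction energy is the lower of the two, by 3.1 kcal/mol.

At ωB97M-V/def2-TZVP the reaction energy of the trifluoromethyl member is -29.1 kcal/mol and that of the isopropyl member -32.5 kcal/mol; the difference comes to 3.4 kcal/mol, and the lower value belongs to the isopropyl member.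

The difference, the isopropyl member's reaction energy less the trifluoromethyl member's, is what a formal exchange would cost or give: the isopropyl member's reaction forwards together with the trifluoromethyl member's backwards.

The shifts from B3LYP-D3(BJ)/def2-SVP to ωB97M-V/def2-TZVP are +0.8 kcal/mol (the trifluoromethyl member) and +0.5 kcal/mol (the isopropyl member); the difference was -3.1 kcal/mol and becomes -3.4 kcal/mol: a change of 0.3 kcal/mol.

For this class the count runs over 31 pairs, which draw on 32 reactions: this change of level shifts a reaction energy by 0.6 kcal/mol and the difference within a pair by 0.7 kcal/mol, median sizes; in eight pairs out of ten the difference changes by at most 1.4 kcal/mol; for the 25 pairs that can be ranked at B3LYP-D3(BJ)/def2-SVP, the ranking at ωB97M-V/def2-TZVP is the same in 24, reversed in none and too close to call in 1; this pair is one of the pairs counted for the class.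

For a pair of the class that was not counted, the difference at ωB97M-V/def2-TZVP can be put equal to the one at B3LYP-D3(BJ)/def2-SVP, a rule that is off by 1.4 kcal/mol or less eight times out of ten; of the 25 ranked pairs the ranking survives in 24; for a single reaction energy the median shift, 0.6 kcal/mol, is not above the 0.7 kcal/mol by which a difference changes; whether either level is right in itself, these counts do not say.

In this pair the difference changes by 0.3 kcal/mol, within the rule's 1.4 kcal/mol; at B3LYP-D3(BJ)/def2-SVP as at ωB97M-V/def2-TZVP, the lower reaction energy belongs to the isopropyl member.

How often such an estimate holds was counted on some computed cases of the class; for further cases it may hold less often.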